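How far along its path does the saddle point of this step lie, and does the step go with the others of its class?

Let us begin at the reactant end of the path, before any bond has started to change, and look at the step as drawn: `C[C:9]1=[CH:7][C:5](=O)[C@:8]1(C)C(F)F>>C/[C:9]([CH:7]=[C:5]=O)=[C:8](\C)C(F)F`. The step drawn here, read from left to right, is an electrocyclic ring opening of a cyclobutenone to a vinylketene.

Take the left side. The reactant is a ring of four carbon atoms. Walk round it with the labels. C5 is the carbonyl carbon, with its oxygen doubly bonded outside the ring. C5 is singly bonded to C7, a ring carbon that holds one hydrogen. C7 is doubly bonded to C9, and C9 bears a methyl group. C9 is singly bonded to C8, and C8 closes the ring back to C5. C8 is the one saturated ring atom: it bears a methyl group and a difluoromethyl group, and it is drawn as a stereocentre.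

Now the right side. The product is an open chain. C5 is the central carbon of the ketene unit, doubly bonded to its oxygen and to C7. C7 still holds its hydrogen and is singly bonded to C9. C9 still bears its methyl group and is doubly bonded to C8. C8 still bears its methyl group and its difluoromethyl group, its stereocentre is gone, and the double bond to C9 is drawn with a defined geometry.

Set the two sides against each other, bond by bond. C5-C8 breaks, and that opens the ring. C5-C7 rises to a double bond. C9-C8 rises to a double bond. C7-C9 drops to a single bond. The groups stay where they are, so the four reacting atoms can be read off in a line: C5 bears the oxygen, C7 the hydrogen, C9 a methyl group, and C8 a methyl group and the difluoromethyl group. The path runs through this change of bonding, from the saddle point down to both ends.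

How far a bond has come means the share that it has made of its change in Wiberg bond order between the path's two ends; energies are electronic, at B3LYP-D3(BJ)/def2-SVP, in the gas phase, counted from the minimum at the reactant end of the path. 25.5 kcal/mol up to the saddle point, +2.4 kcal/mol from end to end of the path. The saddle point in numbers: C5-C8 2.17 Å (bond order 0.37). The breaking bond has come 61% of its way at the saddle point; the 632 steps of its class computed alike show a median of 59%, eight of ten between 56% and 63%: this step lies inside that span. Of these steps the half with a reaction energy of -1.5 kcal/mol or under has its saddle points at a median of 58%, the other half at 60%: in this class the bonds have come less far at the saddle points of the steps with the lower reaction energies; this step is of the half with the higher reaction energies. Beside two other classes computed alike, from the most downhill on, each with its median reaction energy and the median of how far the bonds have come at its saddle points: 166 steps of the kind a 1,3-dipolar cycloaddition of a nitrile ylide to an alkene: -61.9 kcal/mol, 23%; 142 steps of the kind a loss of carbon dioxide from a beta-lactone ([2+2] cycloreversion to an alkene): -14.7 kcal/mol, 59%; this step's own class, 632 steps: -1.5 kcal/mol, 59%. Within 4 points of the median of this step's class: there lie eight of ten or more of its steps, and so much a next step of the class has to allow for; less far the lower that next step's reaction energy. At the more reliable ωB97M-V/def2-TZVP the median reaction energy for the 1,3-dipolar cycloaddition of a nitrile ylide to an alkene would be about -70 kcal/mol in place of -61.9 kcal/mol.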